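Let us start with what the drawing tells us. The reactant `C=C1[CH:2](N)[CH:3]1[CH2:5][C:7](C)=O` is a three-membered carbon ring that carries a methylene group outside the ring. C2 is a ring carbon and bears the amino group. C3 is the neighbouring ring carbon and holds the side chain: the methylene carbon C5, and beyond it the carbonyl carbon C7 with its methyl group. In the product `C=C([CH:2](N)[C:7](C)=O)[CH:3]=[CH2:5]` the acetyl group sits on C2, next to the amino group, and the small ring is gone.

We read the bond changes off the two drawings. C2-C7 forms. C2-C3 breaks, which opens the ring. C7-C5 breaks, so the acetyl group leaves its old carbon. C3-C5 rises to a double bond. At the saddle point the reacting atoms C2, C3, C5 and C7 form a ring of four atoms.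

The saddle point and the minima on both sides of it are optimised at B3LYP-D3(BJ)/def2-SVP; the other levels are single points on those structures. What do we want to know? How high is the barrier at the level of the geometries, what does each of the other levels give for it, and by how much does each differ?

One convention before the energies: unless something else is named, an energy here is an electronic energy at B3LYP-D3(BJ)/def2-SVP in the gas phase, and a barrier is counted from the minimum at the reactant end of the path.

For this acyl shift, the barrier in electronic energy above the minimum at the reactant end of the path in the gas phase, always with the saddle point and the minima on both sides as optimised at B3LYP-D3(BJ)/def2-SVP, comes to 55.6 kcal/mol at B3LYP-D3(BJ)/def2-SVP, 58.5 kcal/mol at B3LYP/def2-SVP and 60.7 kcal/mol at M06-2X/def2-TZVP.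

Next, the reaction energies. With the geometries' own level we obtain a -18.7 kcal/mol reaction energy in electronic energy between the minima at the two ends of the path at B3LYP-D3(BJ)/def2-SVP in the gas phase. The second level yields a -17.3 kcal/mol reaction energy in electronic energy between the minima at the two ends of the path at B3LYP/def2-SVP//B3LYP-D3(BJ)/def2-SVP in the gas phase. The third level has a -17.0 kcal/mol reaction energy in electronic energy between the minima at the two ends of the path at M06-2X/def2-TZVP//B3LYP-D3(BJ)/def2-SVP in the gas phase.

Now the shifts in the barrier, in the same order of levels. To begin, in electronic energy in the gas phase, the change from B3LYP-D3(BJ)/def2-SVP to B3LYP/def2-SVP//B3LYP-D3(BJ)/def2-SVP raises the barrier, counted from the minimum at the reactant end of the path, by 2.9 kcal/mol. Then, in electronic energy in the gas phase, the change from B3LYP-D3(BJ)/def2-SVP to M06-2X/def2-TZVP//B3LYP-D3(BJ)/def2-SVP raises the barrier, counted from the minimum at the reactant end of the path, by 5.1 kcal/mol.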